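The bonds change in a ring of six atoms at the saddle point of `CC[C:4]1=[CH:9][CH:1]=[CH:6]C1.c1coc(C[CH:5]=[O:2])n1>>CC[C@:4]12C[C@H:6]([CH:1]=[CH:9]1)[O:2][C@H:5]2Cc1ncco1`: C4, C9, C1, C6, O2 and C5. The step drawn here, read from left to right, is a hetero-Diels-Alder reaction of a diene with a heterodienophile.

Reading the drawing: C4 carries the ethyl group, and C6 is the other end of the four-carbon run C4, C9, C1, C6 in the five-membered ring. C5 is the aldehyde carbon, joined to O2 and to the methylene group that links it to the oxazole ring. Two bonds form, C4-C5 and C6-O2. C5-O2 drops to a single bond. C4-C9 and C1-C6 each drop to a single bond, and C9-C1 rises to a double bond. In the product, C4 and C6 are the bridgehead atoms, joined through the ring methylene carbon, through C9 and C1, and through C5 and O2.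

The saddle point and the minima on both sides were optimised at B3LYP-D3(BJ)/def2-SVP in the gas phase. Every other level here is a single point on those geometries. So, how high is the barrier at each level, and what reaction energy stands beside it? How far does each number sit from that of the level used for the geometries?

What follows is electronic energy at B3LYP-D3(BJ)/def2-SVP in the gas phase, with each barrier counted from the separated molecules, wherever nothing else is named. The path computed for this step runs through the exo saddle point, though the endo one is lower in energy. At the starting level the calculation has a barrier of 16.1 kcal/mol above the separated molecules, in electronic energy at B3LYP-D3(BJ)/def2-SVP in the gas phase. The step comes with a reaction energy that comes to -10.9 kcal/mol between the separate, relaxed molecules of the two sides, in electronic energy at B3LYP-D3(BJ)/def2-SVP in the gas phase.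

Next, B3LYP/def2-SVP. This level has a barrier of 26.8 kcal/mol above the separated molecules, in electronic energy at B3LYP/def2-SVP//B3LYP-D3(BJ)/def2-SVP in the gas phase. Beside it stands a reaction energy that comes to -0.3 kcal/mol between the separate, relaxed molecules of the two sides, in electronic energy at B3LYP/def2-SVP//B3LYP-D3(BJ)/def2-SVP in the gas phase. At B3LYP-D3(BJ)/def2-SVP, in electronic energy, the D3(BJ) dispersion term lowers the barrier, counted from the separated molecules, by 10.7 kcal/mol.

Now a change of basis set, to B3LYP-D3(BJ)/def2-TZVP. Here the step shows a barrier of 20.5 kcal/mol above the separated molecules, in electronic energy at B3LYP-D3(BJ)/def2-TZVP//B3LYP-D3(BJ)/def2-SVP in the gas phase. Its companion is a reaction energy that comes to -4.2 kcal/mol between the separate, relaxed molecules of the two sides, in electronic energy at B3LYP-D3(BJ)/def2-TZVP//B3LYP-D3(BJ)/def2-SVP in the gas phase. From B3LYP-D3(BJ)/def2-SVP to B3LYP-D3(BJ)/def2-TZVP//B3LYP-D3(BJ)/def2-SVP the barrier, counted from the separated molecules, rises by 4.4 kcal/mol; both barriers are in electronic energy in the gas phase.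

Then come M06-2X/6-31G(d) and M06-2X/def2-TZVP, one basis set after the other. The first of this pair has a barrier of 17.2 kcal/mol above the separated molecules, in electronic energy at M06-2X/6-31G(d)//B3LYP-D3(BJ)/def2-SVP in the gas phase, and for the step overall it has a reaction energy that comes to -18.0 kcal/mol between the separate, relaxed molecules of the two sides, in electronic energy at M06-2X/6-31G(d)//B3LYP-D3(BJ)/def2-SVP in the gas phase. The second has a barrier of 21.5 kcal/mol above the separated molecules, in electronic energy at M06-2X/def2-TZVP//B3LYP-D3(BJ)/def2-SVP in the gas phase. For the step overall it has a reaction energy that comes to -11.9 kcal/mol between the separate, relaxed molecules of the two sides, in electronic energy at M06-2X/def2-TZVP//B3LYP-D3(BJ)/def2-SVP in the gas phase. From B3LYP-D3(BJ)/def2-SVP to M06-2X/def2-TZVP//B3LYP-D3(BJ)/def2-SVP the barrier, counted from the separated molecules, rises by 5.4 kcal/mol; both barriers are in electronic energy in the gas phase.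

Last in these notes comes a barrier of 20.5 kcal/mol above the separated molecules, in electronic energy at ωB97X-D/6-311+G(d,p)//B3LYP-D3(BJ)/def2-SVP in the gas phase. The two sides are separated by a reaction energy that comes to -12.0 kcal/mol between the separate, relaxed molecules of the two sides, in electronic energy at ωB97X-D/6-311+G(d,p)//B3LYP-D3(BJ)/def2-SVP in the gas phase. From B3LYP-D3(BJ)/def2-SVP to ωB97X-D/6-311+G(d,p)//B3LYP-D3(BJ)/def2-SVP the barrier, counted from the separated molecules, rises by 4.4 kcal/mol; both barriers are in electronic energy in the gas phase.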